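Which bonds change in the step `Cl[C:1]1=[CH:9][CH2:4]O[CH2:3]1>>Cl[c:1]1[cH:9][cH:4]o[cH:3]1.[H][H]`, and how high is its barrier?

The reactant `Cl[C:1]1=[CH:9][CH2:4]O[CH2:3]1` is a ring of five atoms: C1, C9, C4, the ring oxygen and C3. C1 carries the chlorine and no hydrogen. C9 is its doubly bonded neighbour and carries one hydrogen. C4 and C3 are the two methylene ends of the ring, and the ring oxygen stands between them. C4 is also joined to C9, and C3 is also joined to C1. So the chlorine sits on a carbon next to C3, and the ring oxygen sits on both carbons that give up a hydrogen.

Now count the hydrogens. The reactant ring carries five: one on C9, two on C4 and two on C3. The product ring `Cl[c:1]1[cH:9][cH:4]o[cH:3]1` carries three, one each on C9, C4 and C3, and C1 keeps its chlorine. The two missing hydrogens are H4 from C4 and H3 from C3, and they leave as one molecule, `[H][H]`. C4 and C3 are both bonded to the ring oxygen, so these hydrogens come from carbons one atom apart.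

From this the bond changes can be read. H4-C4 breaks, C3-H3 breaks and H4-H3 forms, all in the same step. In the ring, C4-C9 rises to a double bond and C1-C3 rises to a double bond. C9-C1 drops to a single bond, and it now stands between the two double bonds of the product ring. Both carbon-oxygen bonds of the ring stay in place, and the ring stays closed, with the same five atoms.

That settles the first half of the question. The height of the barrier needs a calculation.

Energies are electronic, at B3LYP-D3(BJ)/def2-SVP; the barrier is counted from the minimum at the reactant end of the path; each number in a solvent rests on single points at the gas-phase geometries and is set against the gas phase; 0.5 kcal/mol or less counts as about the same. The calculation finds a barrier of 52.6 kcal/mol in the gas phase for this step. In acetonitrile the conductor-like model raises the barrier by 0.3 kcal/mol and SMD raises it by 0.4 kcal/mol: both count as about the same as in the gas phase. In toluene the conductor-like model raises the barrier by 0.1 kcal/mol and SMD raises it by 0.4 kcal/mol: both count as about the same as in the gas phase. In the conductor-like model the barrier comes out about the same in acetonitrile and in toluene: 0.2 kcal/mol apart. Charges are IAO charges. The named atoms are the ring carbons C1, C9, C4 and C3 with H4 on C4 and H3 on C3: at them H4-C4 and C3-H3 break, H4-H3 forms, C4-C9 and C1-C3 rise to double bonds, and C9-C1 drops to a single bond. At the transition state the named atoms bear 0.26 e less charge, signs aside, than at the reactant end of the path. In every 100 steps computed alike whose named atoms bear over 0.10 e less charge, signs aside, at the transition state, acetonitrile in the conductor-like model lowers the barrier in 31, raises it in 33 and leaves it about the same in 36: this step belongs to the 36 with about the same barrier; in SMD acetonitrile leaves this step's barrier about the same.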